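A: Take this step: `c1(C#N)cccc([c:5]1[O-:6])NC(=O)Nc1ccccc1.[CH3:4][Cl:1]>>C(Nc1ccccc1)(=O)Nc1cccc(C#N)[c:5]1[O:6][CH3:4].[Cl-:1]`. The forecaster pictured O6 attacking C4 from the side opposite the chlorine.

B: How strong a nucleophile did it take O6 to be?

A: The forecaster judged O6 a weak, stabilized nucleophile, far from a bare alkoxide. The forecaster reasoned that the ring would spread the charge on O6 and that the neighbouring cyano group would withdraw still more.

B: What about the urea group on the other side of the oxygen?

A: The forecaster argued that the urea would stabilize the anion through an internal contact with O6. Part of that gain would have to be given up as O6 committed its lone pair to C4.

B: What should all that do to the height of the barrier?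

A: The forecaster reasoned that the extra stabilization would raise the barrier somewhat above that of a simple phenoxide.

B: And what should the transition state look like?

A: A poor nucleophile should give a later transition state than a hydroxide or an alkoxide would. The forecaster expected C4-Cl1 to be well stretched. O6-C4 should remain clearly longer than the final ether bond.

B: Then let us have the calculation. What exactly is being compared?

A: The drawing shows a halide displacement at carbon by an aryloxide. OrbMol v2 (a neural network potential) provided the geometries and energies. Gas-phase electronic energy is meant, counted from the complex of the two partners, unless said otherwise.

B: How high is the climb?

A: This displacement has a barrier that comes to 21.7 kcal/mol. The blind forecast of 24.0 kcal/mol for the barrier lies 2.3 kcal/mol over the calculated value. A single starting conformer underlies the barrier.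

B: How straight is the line through the three reacting atoms?

A: The optimised structure has O6-C4-Cl1 at 171° at the transition state.

B: Now the bond being made, O6-C4. What are its lengths?

A: The calculation sets O6-C4 measuring 1.44 Å at the path's end beside an O6-C4 distance of 1.99 Å at the saddle. The guess of 1.93 Å for O6-C4 is 0.06 Å shorter than the calculated value.

B: Can you put bond orders and charges on that same structure?

A: GFN2-xTB yielded charges and Wiberg bond orders. Alongside the lengths, the computation shows O6-C4 with a bond order of 0.38 at the transition state and C4-Cl1 with a bond order of 0.49. At the ring, the optimised geometry gives C5-O6 with a bond order of 1.29. The substrate has given up charge at the transition state, and the chloromethane has taken up charge at the transition state.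

B: That leaves the bond being broken, C4-Cl1. What are its lengths?

A: Here we have C4-Cl1 of length 1.80 Å at the path's reactant end and C4-Cl1 measuring 2.26 Å at the transition state. The forecast of 2.15 Å for C4-Cl1 is 0.11 Å shorter than the calculated value. The potential approximates ωB97M-V with def2-TZVPD.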